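What can be read off the drawings before any energy is quoted? The diene `[CH2:2]=[CH:9][C:3](=[CH2:4])F` carries a fluorine on C3, next to the methylene end C4, while its other end C2 hangs on the unsubstituted C9. The partner `[CH2:5]=[CH:8]C(=O)C(F)(F)F` has a ketone group on C8, and that ketone bears a trifluoromethyl group; C5 is a plain methylene end. Two bonds form, C2-C5 and C4-C8. In the same step C9-C3 rises to a double bond, and C2-C9, C3-C4 and C5-C8 each drop to a single bond. The product `O=C([C@@H:8]1[CH2:5][CH2:2][CH:9]=[C:3](F)[CH2:4]1)C(F)(F)F` is a six-membered ring with the fluorine still on C3.

How high should the climb be? The forecaster reasoned that the trifluoromethyl ketone pulls density out of the alkene and that the pairing with the diene would therefore be strong. The forecaster thought the fluorine would help the diene slightly. For the reaction energy it reasoned that two pi bonds are traded for two sigma bonds, so the step should release a good deal of energy.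

A barrier means nothing until its convention is fixed: what follows is electronic energy at ωB97M-V/def2-TZVP on geometries from B3LYP-D3(BJ)/def2-SVP in the gas phase wherever nothing else is named, with each barrier counted from the separated molecules. On that footing the calculation gives a barrier in electronic energy above the separated molecules at ωB97M-V/def2-TZVP//B3LYP-D3(BJ)/def2-SVP in the gas phase that comes to 14.3 kcal/mol. The blind forecast of 15.0 kcal/mol for the barrier in electronic energy above the separated molecules at ωB97M-V/def2-TZVP//B3LYP-D3(BJ)/def2-SVP in the gas phase was 0.7 kcal/mol too high, which counts as a hit. The other side of the path shows a reaction energy in electronic energy between the separate, relaxed molecules of the two sides at ωB97M-V/def2-TZVP//B3LYP-D3(BJ)/def2-SVP in the gas phase that comes to -46.7 kcal/mol. As to that quantity, the blind forecast of -36.0 kcal/mol for the reaction energy in electronic energy between the separate, relaxed molecules of the two sides at ωB97M-V/def2-TZVP//B3LYP-D3(BJ)/def2-SVP in the gas phase was 10.7 kcal/mol too high.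

Is that the only barrier of this saddle point? What has to be known next is the kind of energy. With the vibrations at rest included, going from electronic energy to electronic energy with zero-point energy at B3LYP-D3(BJ)/def2-SVP in the gas phase raises the barrier, counted from the separated molecules, by 1.8 kcal/mol. One kind further, going from electronic energy to enthalpy at B3LYP-D3(BJ)/def2-SVP in the gas phase moves the barrier, counted from the separated molecules, by 0.9 kcal/mol, which counts as about the same. The free energy of activation is the free energy of the saddle point minus that of the chosen starting point, thermal and entropic terms included. For this reaction the result is a barrier in free energy (harmonic, 1 atm) above the separated molecules at ωB97M-V/def2-TZVP//B3LYP-D3(BJ)/def2-SVP in the gas phase that comes to 29.7 kcal/mol. With the low modes treated differently one finds a barrier in free energy (low modes after Grimme, 1 atm) above the separated molecules at ωB97M-V/def2-TZVP//B3LYP-D3(BJ)/def2-SVP in the gas phase that comes to 30.2 kcal/mol. A change of standard state leaves a barrier in free energy (harmonic, 1 M) above the separated molecules at ωB97M-V/def2-TZVP//B3LYP-D3(BJ)/def2-SVP in the gas phase that comes to 27.8 kcal/mol.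

From where is the count taken? What has to be known now is the second starting point. For it the optimised structures yield a barrier in electronic energy above the complex of the two partners at ωB97M-V/def2-TZVP//B3LYP-D3(BJ)/def2-SVP in the gas phase that comes to 15.7 kcal/mol. The free-energy counterpart is a barrier in free energy (harmonic, 1 atm) above the complex of the two partners at ωB97M-V/def2-TZVP//B3LYP-D3(BJ)/def2-SVP in the gas phase that comes to 19.4 kcal/mol. How far apart do the two zeros lie on the geometry level itself? There, counted from the complex of the two partners the barrier in electronic energy at B3LYP-D3(BJ)/def2-SVP in the gas phase is 3.6 kcal/mol higher than counted from the separated molecules. Keep basis-set superposition in mind: with a double-zeta basis, partners that sit close use each other's basis functions, so the complex and the saddle point both come out a few kcal/mol too low relative to the separated molecules.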